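Question: what happens, bond by bond, in the step `F[C:6]F.CC(C)(C)[CH:4]=[C:3](C)C>>CC(C)(C)[C@H:4]1[C:6](F)(F)[C:3]1(C)C`, and how high is its barrier?

C3 carries two methyl groups, while C4 carries one hydrogen and a tert-butyl group; these two carbons are joined by the double bond. C6 carries two fluorine atoms and is bonded to nothing else. As drawn, from left to right, this step is an addition of a singlet carbene to an alkene (cyclopropanation). Partner A is `F[C:6]F`, which bears C6, and partner B is `C[C:3](C)=[CH:4]C(C)(C)C`, which bears C3 and C4.

As drawn, C6-C3 and C6-C4 form, and C3-C4 drops to a single bond. Both new bonds end on C6, so a ring of three carbons closes. No atom leaves, and every group stays on the carbon that carries it in the drawing: the fluorine atoms on C6, the methyl groups on C3, the tert-butyl group and the hydrogen on C4.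

C3 and C4 carry different groups. How long is each forming bond at the transition state, and how far has each come? The optimised structure has lengths of 2.55 Å for C6-C3 and 2.01 Å for C6-C4 at the transition state.

By bond order is meant the Wiberg bond order in the IAO basis, by charge the IAO charge, at B3LYP-D3(BJ)/def2-SVP. On this scale, the saddle point carries a bond order of 0.30 for C6-C3 at the transition state and a bond order of 0.43 for C6-C4, and the bond between the alkene carbons shows a bond order of 1.47 for C3-C4. C6-C3 stands at 28% of its change in bond order, and C6-C4 stands at 41% of its change in bond order. Where does this place the saddle point between the two ends of the path? The two forming bonds have made 34% of their change in bond order on average, and the saddle point is early.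

Which partner gives electrons to the other? Among the frontier orbitals, the gap from the HOMO of partner B to the LUMO of partner A at B3LYP-D3(BJ)/def2-SVP, 4.0 eV, is smaller than the gap from the HOMO of partner A to the LUMO of partner B at B3LYP-D3(BJ)/def2-SVP, 8.7 eV. In the calculation, partner B has given up 0.20 e of charge at the transition state, and partner A has taken up 0.20 e of charge at the transition state.

Next come the energies. What follows is electronic energy at ωB97M-V/def2-TZVP on geometries from B3LYP-D3(BJ)/def2-SVP in the gas phase, with each barrier counted from the complex of the two partners, wherever nothing else is named. What does it cost to bend each partner into shape? The electronic distortion energy of partner B at B3LYP-D3(BJ)/def2-SVP in the gas phase, 6.8 kcal/mol, is larger than that of partner A, 1.6 kcal/mol. Set against this cost is an electronic interaction energy of -11.5 kcal/mol between the two distorted partners at the transition state at B3LYP-D3(BJ)/def2-SVP in the gas phase.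

How high is the climb, and where does the step end? The computed path has a barrier of 8.1 kcal/mol in electronic energy above the complex of the two partners at ωB97M-V/def2-TZVP//B3LYP-D3(BJ)/def2-SVP in the gas phase. The step closes with a reaction energy that comes to -47.1 kcal/mol in electronic energy between the minima at the two ends of the path at ωB97M-V/def2-TZVP//B3LYP-D3(BJ)/def2-SVP in the gas phase.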